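How high is the barrier of this step, and which of its many numbers counts as the barrier?

Start with the drawing, `O=[C:8]=[CH:9]F.CC[CH:5]=[O:7]>>CC[C@@H:5]1[C@H:9](F)[C:8](=O)[O:7]1`: fluorine and a hydrogen sit on C9, which is double-bonded to C8, and C8 carries a doubly bound oxygen of its own; an ethyl group and a hydrogen sit on C5, which is double-bonded to O7. C9-C5 and C8-O7 form, and C9-C8 and C5-O7 each drop to a single bond. The drawn product has a four-membered ring. The step drawn here, read from left to right, is a [2+2] cycloaddition of a ketene with a carbonyl compound to a beta-lactone.

From these structures the forecaster expected the fluorine to make C8 more open to attack, which should ease the step. It reasoned that the crossed approach and the repulsion of the two closed shells would cost energy, and that the step should not be fast without a Lewis acid. For the whole step the forecaster reasoned that two pi bonds traded for two sigma bonds should release energy. It expected the four-membered ring to take some of that back. It expected the fluorine to add a little further stabilisation of the product.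

Now let us put energies on this. Unless something else is named, an energy here is an electronic energy at ωB97M-V/def2-TZVP on geometries from B3LYP-D3(BJ)/def2-SVP in the gas phase, and a barrier is counted from the separated molecules. On that footing the calculation finds a barrier of 19.1 kcal/mol in electronic energy above the separated molecules at ωB97M-V/def2-TZVP//B3LYP-D3(BJ)/def2-SVP in the gas phase. The blind forecast of 25.0 kcal/mol for the barrier in electronic energy above the separated molecules at ωB97M-V/def2-TZVP//B3LYP-D3(BJ)/def2-SVP in the gas phase lies 5.9 kcal/mol over the calculated value.

That number is only the bottom rung of a ladder. Zero-point energy is the vibrational energy that a molecule keeps even in its lowest state. With this term included, the step stands at a barrier of 21.0 kcal/mol in electronic energy with zero-point energy above the separated molecules at ωB97M-V/def2-TZVP//B3LYP-D3(BJ)/def2-SVP in the gas phase. One rung on comes a barrier of 20.1 kcal/mol in enthalpy above the separated molecules at ωB97M-V/def2-TZVP//B3LYP-D3(BJ)/def2-SVP in the gas phase. The next rung holds a barrier of 33.5 kcal/mol in free energy (harmonic, 1 atm) above the separated molecules at ωB97M-V/def2-TZVP//B3LYP-D3(BJ)/def2-SVP in the gas phase. Then comes a barrier of 33.8 kcal/mol in free energy (low modes after Grimme, 1 atm) above the separated molecules at ωB97M-V/def2-TZVP//B3LYP-D3(BJ)/def2-SVP in the gas phase. Turning to the standard state, the harmonic treatment stands at a barrier of 31.6 kcal/mol in free energy (harmonic, 1 M) above the separated molecules at ωB97M-V/def2-TZVP//B3LYP-D3(BJ)/def2-SVP in the gas phase. The treatment of the low modes stands at a barrier of 31.9 kcal/mol in free energy (low modes after Grimme, 1 M) above the separated molecules at ωB97M-V/def2-TZVP//B3LYP-D3(BJ)/def2-SVP in the gas phase.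

So far every barrier has started from the two molecules apart. The count has a second starting point. The bottom rung then reads as a barrier of 21.2 kcal/mol in electronic energy above the complex of the two partners at ωB97M-V/def2-TZVP//B3LYP-D3(BJ)/def2-SVP in the gas phase. On the top rung we have a barrier of 24.8 kcal/mol in free energy (low modes after Grimme, 1 M) above the complex of the two partners at ωB97M-V/def2-TZVP//B3LYP-D3(BJ)/def2-SVP in the gas phase. Counted from the complex of the two partners the barrier in electronic energy at B3LYP-D3(BJ)/def2-SVP in the gas phase is 4.4 kcal/mol higher than counted from the separated molecules. Keep basis-set superposition in mind: with a double-zeta basis, partners that sit close use each other's basis functions, so the complex and the saddle point both come out a few kcal/mol too low relative to the separated molecules.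

The last question is where the step leads. The calculation reports a reaction energy of -42.8 kcal/mol in electronic energy between the minima at the two ends of the path at ωB97M-V/def2-TZVP//B3LYP-D3(BJ)/def2-SVP in the gas phase. A second figure for these two ends is a reaction energy of -39.7 kcal/mol in electronic energy between the minima at the two ends of the path at B3LYP-D3(BJ)/def2-SVP in the gas phase. The third figure is a reaction energy of -45.0 kcal/mol in electronic energy between the separate, relaxed molecules of the two sides at ωB97M-V/def2-TZVP//B3LYP-D3(BJ)/def2-SVP in the gas phase. The blind forecast of -20.0 kcal/mol for the reaction energy in electronic energy between the separate, relaxed molecules of the two sides at ωB97M-V/def2-TZVP//B3LYP-D3(BJ)/def2-SVP in the gas phase lies 25.0 kcal/mol over the calculated value.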